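`C=[CH:2]/[C:6](N)=[C:1](/N)O`

The bonds to make and break among C1, C2, C6 and H2 are all in this drawing: `C=[CH:2]/[C:6](N)=[C:1](/N)O>>C=[C:2]1[C:1](N)(O)[CH:6]1N`. The bonds that change in this step: a carbon-carbon bond forms, a carbon-hydrogen bond forms, a carbon-hydrogen bond breaks and a carbon-carbon double bond becomes a single bond; the members of its class, steps that start from one molecule, drawn from a public data set and recomputed here, share this pattern. The sorting looks at the changing bonds and at which of them share an atom, at nothing beyond in the molecule; the members hold up to 9 non-hydrogen atoms.

Note to self, reading the reactant along the chain: it is one open chain of four carbons, a substituted butadiene. At one end stands an unlabelled methylene carbon, double-bonded to C2. C2 carries H2 as its one hydrogen and is singly bonded to C6. C6 has an amino group, a double bond to C1 and no hydrogen. C1, the other end of the chain, carries an amino group and a hydroxyl group, and it has no hydrogen either. Bond by bond: C2-H2 breaks, C6-H2 forms, C1-C2 forms, and C1-C6 drops to a single bond. At the saddle point the reacting atoms C1, C2, C6 and H2 form a ring of four atoms. The product is a methylenecyclopropane: the new three-membered ring is made of C1, C2 and C6. In it C2 bears the exocyclic methylene and no hydrogen, C1 bears its amino and hydroxyl groups, and C6 bears its amino group and the former H2.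

Geometries from B3LYP-D3(BJ)/def2-SVP; on them electronic energies in the gas phase, barriers from the minimum at the reactant end of the path. 99.2 kcal/mol at M06-2X/def2-TZVP, 99.8 kcal/mol at ωB97M-V/def2-TZVP: this step's barrier moves by +0.6 kcal/mol between the two. That move has a median of -0.5 kcal/mol in its class (53 steps computed alike) and runs from -2.0 kcal/mol to +0.8 kcal/mol in eight of ten: this step lies inside that span. The class's median move is small, -0.5 kcal/mol, so it is the allowance that counts; for a next step computed alike expect the barrier at ωB97M-V/def2-TZVP within 1.5 kcal/mol of its barrier at M06-2X/def2-TZVP plus the class's median: of the steps counted, eight of ten or more bear that out. With nothing added this step's barriers at M06-2X/def2-TZVP and at ωB97M-V/def2-TZVP lie 0.6 kcal/mol apart; the sum with the median, 98.7 kcal/mol, is 1.1 kcal/mol off, within the allowance; on this step the median added makes the miss larger, not smaller. The 53 steps counted include this step.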